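Look at what you are given, with the labels on the reacting atoms: `C[C:6]#[N+:7][N-:5]/[CH:4]=[N:3]/C(F)F>>C[c:6]1[n:7][n:5][cH:4][n:3]1C(F)F`. The step drawn here, read from left to right, is a ring closure of an N-imidoyl nitrile imine to a 4H-1,2,4-triazole. What sits on the two atoms that must meet? C6 carries a methyl group and is joined to N7 by a triple bond; N3 carries a difluoromethyl group and is joined to C4 by a double bond. Between them you find a chain: N7 bears the formal positive charge, N5 bears the formal negative charge, and C4 bears one hydrogen. Which bonds change? You join the two ends of the chain, and C6-N3 forms. The bond C4-N3 drops to a single bond, N5-C4 rises to a double bond, and the triple bond C6-N7 becomes a double bond. What is new in the product? A five-membered ring with no formal charge on any atom, in which N3 now has three bonds to carbon.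

The two barriers told here count from the reactant at its lowest located minimum; in this class one molecule passes through the saddle point; all at B3LYP-D3(BJ)/def2-SVP, geometries and harmonic frequencies too, as an ideal gas at 298.15 K and 1 atm. A free energy of activation holds more than the electronic barrier: the changes in zero-point energy and thermal enthalpy, and the entropy change times minus the temperature. For this step the calculation gives 6.6 kcal/mol in electronic energy and 6.9 kcal/mol in free energy: its correction is +0.3 kcal/mol. Taken alone the entropy term amounts to +1.5 kcal/mol; with one molecule, translation is kept and rotation nearly so, and what changes is vibration. Counted over 33 of the class's steps, the correction has a median of +0.7 kcal/mol; the middle four fifths reach from +0.4 kcal/mol to +1.2 kcal/mol; the step told here lies under that range. With 0.7 kcal/mol added, the electronic barrier met the barrier in free energy within 0.5 kcal/mol in at least four of five counted steps; the same serves for a further step of the class. Here: 7.3 kcal/mol by the sum, 6.9 kcal/mol by the calculation: 0.4 kcal/mol apart, inside the margin; the margin is the longer of that range's two sides from the median, so a step beyond the end nearer the median can still lie inside it.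

How often such an estimate holds was counted on some computed cases of the class; for further cases it may hold less often.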